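`CCC/[N:5]=[CH:7]/[N:4](C)[C:6](C)=O`

Groups on the reacting atoms, straight off the drawing. N5 carries a propyl group and, in the reactant, has a double bond to C7. C7 stands between the two nitrogens and carries one hydrogen. N4 has three neighbours: a methyl group, C7, and the acetyl group, attached through its carbonyl carbon C6. C6 also bears a methyl group and the carbonyl oxygen. The step as drawn: `CCC/[N:5]=[CH:7]/[N:4](C)[C:6](C)=O>>CCC[N:5](/[CH:7]=[N:4]/C)[C:6](C)=O`. The step drawn here, read from left to right, is a 1,3-shift of an acyl group between the two nitrogens of an amidine.

Both sides are neutral open chains with no formal charges, and neither drawing has a ring. One molecule goes in and one comes out. The nitrogens differ by their alkyl groups, methyl on N4 and propyl on N5, so the product is an isomer of the reactant and a different compound.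

Four bonds change, all among C6, N4, C7 and N5. C6-N5 forms and C6-N4 breaks. N4-C7 rises to a double bond, and C7-N5 drops to a single bond. In the product, N5 bears the acetyl group beside its propyl group, and N4 bears its methyl group and the new double bond to C7.

The hydrogen on C7, the propyl group, the methyl group on N4, and the methyl group and carbonyl oxygen on C6 all carry through as drawn. C6 is bonded to one nitrogen on each side of the arrow, so it has three neighbours in both drawings.

Barriers from the reactant at its lowest located minimum, in electronic energy, in the gas phase, on geometries optimised at B3LYP-D3(BJ)/def2-SVP. This step's barrier reads 39.5 kcal/mol at B3LYP-D3(BJ)/def2-SVP and 39.6 kcal/mol at B3LYP-D3(BJ)/def2-TZVP, a move by +0.1 kcal/mol. Eight of ten of the 68 steps of its class computed alike show a move between -0.5 kcal/mol and +1.0 kcal/mol, with a median of +0.2 kcal/mol: this step lies inside that span. The class's median move, +0.2 kcal/mol, is small: what counts on a next step of this class computed alike is the allowance: the barrier at B3LYP-D3(BJ)/def2-SVP with the median added came within 0.8 kcal/mol of the barrier at B3LYP-D3(BJ)/def2-TZVP in eight of ten or more of these steps. On this step itself 39.5 kcal/mol with the median added gives 39.7 kcal/mol, 0.1 kcal/mol from the 39.6 kcal/mol at B3LYP-D3(BJ)/def2-TZVP: within that allowance; taken as it is, the barrier at B3LYP-D3(BJ)/def2-SVP misses that at B3LYP-D3(BJ)/def2-TZVP by 0.1 kcal/mol; this step is itself among the 68 steps counted.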